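In `C[C:3]#[C:9][CH2:2][O:7][S@@:5](=O)c1cc(F)cc(F)c1>>C[C:3](=[C:9]=[CH2:2])[S:5](=O)(c1cc(F)cc(F)c1)=[O:7]`, C3-S5 has to form and C2-O7 has to break. The step drawn here, read from left to right, is a [2,3] rearrangement of a propargyl sulfinate to an allenyl sulfone. The reactant as drawn holds the chain C3, C9, C2, O7, S5, and the two bonds in question lie at opposite parts of it: the new bond joins the two ends of the chain, while the bond that breaks lies within it. Three further bonds are drawn differently on the two sides. C3-C9 goes from a triple bond to a double bond, C9-C2 from a single bond to a double bond, and O7-S5 from a single bond to a double bond. In the product, C9 is the middle carbon of the allene unit, with C2 at its methylene end and C3 at the other end. C3 keeps its methyl group and gains sulfur as a neighbour. S5 keeps its oxo oxygen and its aryl ring with two fluorine atoms, and it has three neighbours in the reactant and four in the product.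

What does the structure between these two ends look like? In the saddle-point structure, the reacting atoms form a ring of five atoms. By bond order is meant the Wiberg bond order in the IAO basis, by charge the IAO charge, at B3LYP-D3(BJ)/def2-SVP. The path starts with C2-O7 measuring 1.44 Å at the reactant end of the path and ends with C3-S5 measuring 1.82 Å at the product end of the path. The saddle point shows 2.32 Å for C3-S5 and 1.91 Å for C2-O7 at the transition state. How far has each of these two bonds come? C3-S5 stands at 40% of its change in bond order, and C2-O7 stands at 51% of its change in bond order. On average the two forming and breaking bonds stand at 46% of their change in bond order, and this is a central transition state. What of the three bonds that are redrawn? The saddle point has C9-C2 with a bond order of 1.40 at the transition state, O7-S5 with a bond order of 0.98 and C3-C9 with a bond order of 2.30. Along the path the bonds change in one stage.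

How does the charge on the sulfur and on the migrating oxygen compare between the two structures? For the sulfur, the calculation sets a charge of 1.25 e on S5 at the reactant end of the path beside a charge of 1.49 e on S5 at the transition state. For the oxygen, the pair is a charge of -0.56 e on O7 at the reactant end of the path and a charge of -0.71 e on O7 at the transition state.

How high is the barrier, and where does the step end? Unless something else is named, barriers are counted from the reactant at its lowest located minimum and given in electronic energy, in the gas phase, at PBE0-D3(BJ)/def2-SVP//B3LYP-D3(BJ)/def2-SVP. The calculation gives a 34.0 kcal/mol barrier in electronic energy above the reactant at its lowest located minimum at PBE0-D3(BJ)/def2-SVP//B3LYP-D3(BJ)/def2-SVP in the gas phase. The step ends with a -3.5 kcal/mol reaction energy in electronic energy between the reactant and the product, each at its lowest located minimum at PBE0-D3(BJ)/def2-SVP//B3LYP-D3(BJ)/def2-SVP in the gas phase. What does a continuum medium do to the climb? The barrier, counted from the reactant at its lowest located minimum, moves by 0.5 kcal/mol on the way from the gas phase into the SMD (solvation model based on density) continuum model of acetonitrile, at B3LYP-D3(BJ)/def2-SVP, in electronic energy: the two values count as about the same. Oxidised sulfur needs a larger basis than def2-SVP. For steps of this kind the more reliable ωB97M-V/def2-TZVP puts the reaction energy about 9 kcal/mol lower than PBE0-D3(BJ)/def2-SVP does, which would make it about -12 kcal/mol for this step.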